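Question: how does the addition of the imine `C=N` to the allene `C=C=C(C)CN` run along its path, where does the transition state lie, and how high is the barrier?

Start from the structures as drawn. In `C=[C:1]=[C:4](C)[CH2:6]N` the atom C1 is the middle carbon of the cumulated unit: it is doubly bonded to an unlabelled methylene end on one side and to C4 on the other. C4 carries a methyl group and the saturated carbon C6. C6 carries an amino group and the hydrogen H6. The imine `[NH:3]=[CH2:5]` consists of the methylene carbon C5 doubly bonded to N3, which bears one hydrogen. The product is `C=[C:1](/[C:4](C)=[CH:6]\N)[CH2:5][NH2:3]`. Two new bonds appear and one goes: C5-C1 forms, N3-H6 forms, and C6-H6 breaks. Among the other bonds, C1-C4 drops to a single bond, C4-C6 rises to a double bond, and C5-N3 drops to a single bond. The six reacting atoms C1, C4, C6, H6, N3 and C5 make up a six-membered ring at the transition state.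

What would one expect from these structures alone? The forecaster reasoned that the imine carbon should be the electrophilic end and the nitrogen the basic end. It reasoned that the allene carbon would therefore attack the imine carbon before the nitrogen pulls off the hydrogen. The forecaster thought that the amino group would stabilise positive character on the allene side, and that negative character would sit on the nitrogen. It expected a flat, charge-separated stretch behind the transition state, so that the path would run in two stages. The forecaster judged that the transition state would be central. It reasoned that the amino group should weaken the bond to the migrating hydrogen, and it expected the allene to be eager to become a diene, so that the barrier would be low for a reaction of this type.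

Two conventions come next. For the energies, unless something else is named, an energy here is an electronic energy at B3LYP-D3(BJ)/def2-SVP in the gas phase, and a barrier is counted from the complex of the two partners. For the bonds, by bond order is meant the Wiberg bond order in the IAO basis.

Now walk the path and look at the three bonds that form or break. In the opening part, 25% into the stretch of the path in which the bonds change, the electronic energy at B3LYP-D3(BJ)/def2-SVP in the gas phase stands at 19.8 kcal/mol above the complex of the two partners; C5-C1 is 2.32 Å long (bond order 0.13), N3-H6 is 1.72 Å long (0.12), C6-H6 is 1.12 Å long (0.79). The top of the path is the next thing to locate: the transition state lies at 44% of the stretch of the path in which the bonds change. On its position: the blind forecast that the transition state would be central holds: judged by how far the bond changes have come, the transition state is central. The climb comes out in the calculation as a 27.6 kcal/mol barrier in electronic energy above the complex of the two partners at B3LYP-D3(BJ)/def2-SVP in the gas phase. On the same geometries the calculation gives a 33.7 kcal/mol barrier in electronic energy above the complex of the two partners at ωB97M-V/def2-TZVP//B3LYP-D3(BJ)/def2-SVP in the gas phase. On the height: the blind forecast of 20.0 kcal/mol for the barrier in electronic energy above the complex of the two partners at B3LYP-D3(BJ)/def2-SVP in the gas phase came out 7.6 kcal/mol too low.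

How do the carbon-carbon bond and the hydrogen transfer stand to each other? On the sequence: the blind forecast that C5-C1 would change before N3-H6 along the path stays open: the calculation does not settle it. On the course of the path: the forecast that the path would run in two stages does not hold: the path has a single stage.

What remains is to see where the atoms stand near the product end: 95% into the stretch of the path in which the bonds change, the electronic energy at B3LYP-D3(BJ)/def2-SVP in the gas phase stands at -12.6 kcal/mol above the complex of the two partners; C5-C1 is 1.73 Å long (bond order 0.88), N3-H6 is 1.01 Å long (0.89), C6-H6 is 2.03 Å long (0.03).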